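The question is which bonds are new, which are gone and what stands at the reacting atoms in `COC(=O)[C:2]([C:1](C1OCCO1)=[CH2:9])=[N+:7]=[N-:6]>>COC(=O)[C:2]1=[C:1](C2OCCO2)[CH2:9][N:6]=[N:7]1`. In the reactant, C2 bears the methyl ester group and the diazo unit, whose inner nitrogen N7 carries the formal positive charge and whose terminal nitrogen N6 carries the formal negative charge. Next to C2 stands C1, which bears a dioxolane ring, attached through the carbon between its two oxygens. C1 is doubly bonded to C9, a methylene end with two hydrogens. As drawn, from left to right, this step is a 1,5-electrocyclisation of a vinyldiazo compound to a 3H-pyrazole. The new bond is C9-N6, which closes a ring running through N6, N7, C2, C1 and C9. C9-C1 drops to a single bond, and C1-C2 rises to a double bond. No pair of atoms loses its bond altogether. Between C2 and N7 the drawing has a double bond in the reactant and a single bond in the product. The formal charges on N7 and N6 are gone, and the product is drawn uncharged. Its ring double bond carries the ester group at one end and the dioxolane ring at the other, and C9 is a ring methylene between C1 and N6. Each reaction energy is taken between the reactant and the product, each at its lowest located minimum; only the level of the energy changes: the geometries are those of B3LYP-D3(BJ)/def2-SVP; the comparison is of electronic energies in the gas phase. The reaction energy of this step is 0.4 kcal/mol at B3LYP-D3(BJ)/def2-SVP, -6.6 kcal/mol at ωB97M-V/def2-TZVP: a shift of -7.0 kcal/mol; the reaction energy's sign turns between the two levels. For this class (97 counted steps), the same change of level shifts the reaction energy by -6.7 kcal/mol in the median, by -7.8 kcal/mol to -5.7 kcal/mol in eight of ten; among those counted, this step lies inside that span. Given a further step of the class, its reaction energy at B3LYP-D3(BJ)/def2-SVP less 6.7 kcal/mol stands for the one at ωB97M-V/def2-TZVP, with a margin of 1.1 kcal/mol (how far the span above reaches from its median); that margin is on the change of level alone. On this step: 0.4 kcal/mol less 6.7 kcal/mol gives -6.3 kcal/mol; the calculation at ωB97M-V/def2-TZVP has -6.6 kcal/mol; 0.3 kcal/mol apart, inside the margin.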